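The reaction to follow is `O=[N+]([O-])/[CH:1]=[CH:3]\[O:7][CH2:8][CH:5]=[CH2:6]>>O=[N+]([O-])[C@@H:1]([CH2:6][CH:5]=[CH2:8])[CH:3]=[O:7]`. On the left of the arrow, C1 carries the nitro group and one hydrogen and is doubly bonded to C3. C3 carries one hydrogen and the ether oxygen O7, and the nitro group and O7 stand cis across that double bond. O7 is bonded to the methylene carbon C8, C8 is bonded to C5, and C5 is doubly bonded to the terminal methylene carbon C6. The molecule is therefore an allyl vinyl ether whose nitro group stands on the vinyl carbon that bears no oxygen. Counting along the chain from C1 to C6 gives six atoms, C1, C3, O7, C8, C5 and C6, with a double bond at each end and the O7-C8 bond in the middle. The two ends of that chain, C1 and C6, are bonded to each other on the right of the arrow, so this is a Claisen rearrangement. C1-C6 forms and O7-C8 breaks, and these are the only two bonds made or lost outright. The double bonds shift with them. C3-O7 rises to a double bond, and C3 becomes an aldehyde carbon. C8-C5 rises to a double bond, and C8 becomes the new terminal alkene carbon. C1-C3 and C5-C6 each drop to a single bond. The allyl unit has thus changed ends: it is attached through C8 on the left and through C6 on the right. C1 carries four different groups in the product: hydrogen, the nitro group, the aldehyde carbon C3 and the methylene carbon C6. The nitro group stays on C1 on both sides of the arrow, and none of its bonds is among those that change. At the saddle point the six reacting atoms form a ring with a boat shape. How high is the barrier on the way to this ring?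

Each number in a solvent rests on single points at the gas-phase geometries, in electronic energy at B3LYP-D3(BJ)/def2-SVP, and is set against the gas phase; the barrier is counted from the minimum at the reactant end of the path; up to 0.5 kcal/mol counts as about the same. For this rearrangement the calculation gives a barrier of 28.0 kcal/mol in the gas phase. In the conductor-like model acetonitrile lowers the barrier by 2.6 kcal/mol and toluene lowers it by 1.4 kcal/mol. In SMD acetonitrile lowers the barrier by 2.1 kcal/mol and toluene lowers it by 0.9 kcal/mol. The conductor-like model and SMD lie within 0.5 kcal/mol of each other in the barrier, for each solvent. The charges are IAO charges. The labelled atoms are C1, C3, O7, C8, C5 and C6 as drawn: C1-C6 forms, O7-C8 breaks, C3-O7 and C8-C5 rise to double bonds, and C1-C3 and C5-C6 drop to single bonds. Signs aside, the labelled atoms bear 0.11 e more charge at the transition state than at the reactant end of the path. Of every 100 steps computed alike whose labelled atoms bear over 0.10 e more charge, signs aside, at the transition state, acetonitrile in the conductor-like model lowers the barrier in 64, leaves it about the same in 21 and raises it in 15: this step is one of the 64 with the lower barrier; in SMD acetonitrile lowers this step's barrier.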